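Bonds to track, by label, in `C[C@@:9]1(c2cccnc2)[CH2:6][C:1](=O)[O:7]1>>C[C:9](c1cccnc1)=[CH2:6].O=[C:1]=[O:7]`: C6-C1, C9-O7, C6-C9 and O7-C1. The step drawn here, read from left to right, is a loss of carbon dioxide from a beta-lactone ([2+2] cycloreversion to an alkene).

Left side first: one molecule, built on a four-membered ring of C9, C6, C1 and O7. Walking round it, C1 is the carbonyl carbon. It carries an oxygen outside the ring by a double bond and is joined to C6 and O7 inside the ring, so the ring holds an ester link. That outer oxygen has no label, and its double bond to C1 is drawn on both sides. C6 is a methylene carbon with two hydrogens, joined to C1 and C9. C9 has no hydrogen: it bears O7, C6, a methyl group and a pyridine ring, attached through the ring carbon meta to the pyridine nitrogen. Those four different groups make C9 a stereocentre, drawn with one defined configuration. No atom carries a formal charge, and no hydrogen changes its atom.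

Two bonds break. C6-C1 breaks, parting the methylene carbon from the carbonyl carbon. C9-O7 breaks, parting the ring oxygen from the carbon with the methyl group and the pyridine ring. The four-membered ring is gone, and the right side has two molecules. C6-C9 rises to a double bond in `[CH2:6]=[C:9](C)c1cccnc1`, a methylene end on C9, which keeps its methyl group and pyridine ring and is no stereocentre any more. O7-C1 rises to a double bond in `O=[C:1]=[O:7]`, where C1 now bears two double-bonded oxygens.

B3LYP-D3(BJ)/def2-SVP, gas phase, for energies, geometries and harmonic frequencies alike; in this class one molecule passes through the saddle point, and both barriers count from the reactant at its lowest located minimum. Added here is the change in zero-point energy, the energy that a molecule's vibrations keep even at absolute zero. A correction of -2.2 kcal/mol leads from 31.4 kcal/mol in electronic energy to 29.2 kcal/mol with zero-point energy. Four in five of 170 counted reactions of the class show a correction from -2.8 kcal/mol to -2.0 kcal/mol, median -2.4 kcal/mol. Among these reactions a correction of -2.4 kcal/mol brought the electronic barrier to the one with zero-point energy, within a margin of 0.4 kcal/mol, in at least four cases in five. For this reaction the median correction gives 29.0 kcal/mol, the computed barrier 29.2 kcal/mol: a gap of 0.2 kcal/mol, inside the margin.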